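Take the reaction as drawn and begin with the groups at its reacting atoms: `Clc1ccccc1[C:5]([CH:8]=[C:10]=[O:7])=[O:6].C[C:3](C(F)(F)F)=[O:2]>>C[C@@:3]1(C(F)(F)F)[O:6][C:5](c2ccccc2Cl)=[CH:8][C:10](=[O:7])[O:2]1`. The step drawn here, read from left to right, is a [4+2] cycloaddition of an alpha-oxoketene with a carbonyl compound to a 1,3-dioxin-4-one.

What sits on C5, then? A phenyl ring, with a chlorine on the ring carbon next to the one that carries C5, and the oxygen O6, as the oxygen of a ketone carbonyl. Beside C5 stands C8, which carries one hydrogen and is double-bonded to C10. C10 is the ketene carbon, and it carries O7. The oxoketene thus offers a chain of four atoms: O6, C5, C8 and C10.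

And the other molecule? It is a ketone. Its carbonyl carbon C3 carries a methyl group and a trifluoromethyl group, and its carbonyl oxygen is O2. It offers two atoms to the chain, C3 and O2.

Which bonds change? Two bonds form. O6-C3 joins the ketone oxygen of the oxoketene to the carbonyl carbon of its partner, and C10-O2 joins the ketene carbon to the partner's oxygen. Along the chain, O6-C5 drops to a single bond, C5-C8 rises to a double bond, and C8-C10 drops to a single bond. In the partner, C3-O2 drops to a single bond.

What is new in the product? A ring of six atoms, with O2 and O6 both bonded to C3. C3 now bears four different groups, the methyl group, the trifluoromethyl group and the two oxygens, and is drawn with one configuration. C10 now bears O2 beside its carbonyl oxygen O7.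

Gas phase, electronic energies, barriers from the complex of the two partners; the geometries come from B3LYP-D3(BJ)/def2-SVP. The two molecules first bind to a complex that lies 9.7 kcal/mol below them at B3LYP-D3(BJ)/def2-SVP; the saddle point lies above that complex and 4.3 kcal/mol below the separated molecules: hence the barriers here count from the complex. The depth of the complex is no sharp number here: in a double-zeta basis close partners borrow each other's basis functions, and that lowers both the complex and the transition state by a few kcal/mol against the separated molecules. The barrier of this step: 5.4 kcal/mol at B3LYP-D3(BJ)/def2-SVP; 8.9 kcal/mol at ωB97M-V/def2-TZVP; the move, +3.5 kcal/mol. Its class, 248 steps computed alike, has a median of +3.2 kcal/mol for that change, with eight of ten from +2.1 kcal/mol to +3.8 kcal/mol: this step lies inside that span. Add the class's median to a barrier at B3LYP-D3(BJ)/def2-SVP: in eight of ten or more of these steps the sum lay within 1.1 kcal/mol of the barrier at ωB97M-V/def2-TZVP; on a next step of the class allow for as much. For this step the sum is 8.6 kcal/mol and the barrier at ωB97M-V/def2-TZVP 8.9 kcal/mol: 0.3 kcal/mol apart, within the allowance; with nothing added the two barriers lie 3.5 kcal/mol apart; this step is itself among the 248 steps counted.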